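Which bonds have to be made and broken in `CC[CH2:2]/[C:1](C)=[CH:7]\[CH:5]=[CH:11]/[CH:9]=[CH2:6]>>CC\[CH:2]=[C:1](C)/[CH:7]=[CH:5]\[CH:11]=[CH:9]/[CH3:6]`? The step drawn here, read from left to right, is a [1,7]-sigmatropic hydrogen shift.

One bond forms and one breaks. H2-C6 is the new bond, and H2-C2 is lost. Every other bond that changes joins the same two carbon atoms on both sides of the arrow and changes only its order.

What is the reactant? It is an open-chain hydrocarbon, a triene. Its three double bonds are C1-C7, C5-C11 and C9-C6, and the single bonds C7-C5 and C11-C9 link them into one conjugated run. As drawn, C2 and C5 stand on the same side of C1-C7, and C7 and C9 stand on the same side of C5-C11.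

What sits at the reacting atoms? C2 is a saturated methylene carbon: it bears H2, a second hydrogen and an ethyl group, and it is bonded to C1. C1 bears a methyl group and carries no hydrogen. C7, C5, C11 and C9 each bear one hydrogen. C6 is the terminal methylene carbon of the triene, bonded to C9. The carbon chain that links the two ends of the shift reads C2, C1, C7, C5, C11, C9, C6: seven atoms.

What is new in the product? C2-C1, C7-C5 and C11-C9 each rise to a double bond, and C1-C7, C5-C11 and C9-C6 each drop to a single bond. The product is again an open-chain conjugated triene. As drawn, the ethyl group and C7 stand on the same side of C2-C1, C1 and C11 on the same side of C7-C5, and C5 and C6 on the same side of C11-C9. C2 now bears one hydrogen and the ethyl group, and C6, holding H2, is a methyl group.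

Both barriers count from the reactant at its lowest located minimum, at B3LYP-D3(BJ)/def2-SVP, with geometries and harmonic frequencies of that level, as an ideal gas at 298.15 K and 1 atm; in this class one molecule passes through the saddle point. The Gibbs free energy of activation is the electronic barrier plus the changes in zero-point energy and thermal enthalpy, plus the entropy term, which is minus the temperature times the change in entropy. 23.4 kcal/mol in electronic energy, 22.4 kcal/mol in free energy: a correction of -1.0 kcal/mol. In the 333 reactions counted for this class the median correction is -0.6 kcal/mol, four in five from -1.4 kcal/mol to 0.0 kcal/mol; here it lies inside that range. Among these reactions a correction of -0.6 kcal/mol brought the electronic barrier to the one in free energy, within a margin of 0.8 kcal/mol, in at least four cases in five. 23.4 kcal/mol less 0.6 kcal/mol leaves 22.8 kcal/mol; computed: 22.4 kcal/mol; the gap, 0.4 kcal/mol, lies inside the margin.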